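Which groups stand at the reacting atoms of this step, and which bonds change between its two sides?

Start with the drawing, which carries a label on every reacting heavy atom: `C[Se@@:8](=[O:2])[CH2:9][CH2:7]c1cccc(C#N)c1>>C[Se:8][OH:2].N#Cc1cccc([CH:7]=[CH2:9])c1`.

The step drawn here, read from left to right, is a selenoxide syn elimination.

The left side holds one molecule, a selenoxide. Its selenium, Se8, carries a methyl group, the oxygen O2 by a double bond, and the methylene carbon C9. C9 is joined to C7, a second methylene carbon. C7 carries H7, one further hydrogen and a benzene ring, and that ring has a cyano group meta to C7.

The right side holds two molecules. In the small one, Se8 bears a methyl group and O2, the selenium-oxygen bond is drawn single, and O2 bears the former H7. The other is an alkene: C7, with one hydrogen and the cyano-bearing ring, is doubly bonded to C9, which ends the chain as a methylene group.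

H7 passes from C7 to O2: H7-O2 forms and H7-C7 breaks. C9-Se8 breaks as well, parting the two-carbon unit from selenium. C7-C9 rises to a double bond.

Both levels are run on one set of geometries, from B3LYP-D3(BJ)/def2-SVP; each reaction energy is taken between the separate, relaxed molecules of the two sides; all energies are electronic energies in the gas phase.

From M06-2X/def2-TZVP to ωB97M-V/def2-TZVP this step's reaction energy goes from 1.3 kcal/mol to 2.3 kcal/mol; the shift is +1.0 kcal/mol.

In this class, with 99 steps counted, the shift has its median at +1.0 kcal/mol; +0.6 kcal/mol to +1.4 kcal/mol holds eight of ten; among those counted, this step lies inside that span.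

As to a further step of the class, the estimate of the reaction energy at ωB97M-V/def2-TZVP is the value at M06-2X/def2-TZVP plus 1.0 kcal/mol, with a margin of 0.4 kcal/mol, that span's farthest reach from its median; the margin is on the shift between the two levels alone, not on how accurate either level is.

On this step 1.3 kcal/mol plus 1.0 kcal/mol gives 2.3 kcal/mol, which is the value computed at ωB97M-V/def2-TZVP to the tenth.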